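`CCC[C:6]#[N+:1][S-:3].c1csc([C:5]#[CH:7])c1`

Study notes, starting from the drawing. On one partner, C6 carries a propyl chain and is triple-bonded to N1, and N1 is joined to S3. The formal charges sit at the far end of that chain of atoms: plus on N1, minus on S3. On the other partner, C5 carries a thiophene ring, attached through the ring carbon next to the ring sulfur, and is triple-bonded to C7, which bears one hydrogen.

The step as drawn: `CCC[C:6]#[N+:1][S-:3].c1csc([C:5]#[CH:7])c1>>CCC[c:6]1[n:1][s:3][c:5](-c2cccs2)[cH:7]1`.

The step drawn here, read from left to right, is a 1,3-dipolar cycloaddition of a nitrile sulfide to an alkyne.

Two bonds form, C6-C7 and S3-C5. The product is a neutral five-membered ring that keeps both the propyl chain and the thiophene ring as substituents.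

What would someone with only the structures say? The forecaster reasoned that a nitrile sulfide was a high-energy, easily fragmenting dipole with a small frontier gap toward an alkyne. It expected a low to moderate barrier above a weak complex of the two partners. The forecaster also expected a very negative reaction energy, with two pi bonds of high-energy species traded for two sigma bonds and a new aromatic ring.

Time for energies. What follows is electronic energy at ωB97M-V/def2-TZVP on geometries from B3LYP-D3(BJ)/def2-SVP in the gas phase wherever nothing else is named, with each barrier counted from the complex of the two partners.

The calculation puts the step at a 19.4 kcal/mol barrier in electronic energy above the complex of the two partners at ωB97M-V/def2-TZVP//B3LYP-D3(BJ)/def2-SVP in the gas phase. The blind forecast of 13.0 kcal/mol for the barrier in electronic energy above the complex of the two partners at ωB97M-V/def2-TZVP//B3LYP-D3(BJ)/def2-SVP in the gas phase lies 6.4 kcal/mol under the calculated value.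

Next, one saddle point through the kinds of energy, beginning from that bare electronic value. Zero-point energy brings a 19.0 kcal/mol barrier in electronic energy with zero-point energy above the complex of the two partners at ωB97M-V/def2-TZVP//B3LYP-D3(BJ)/def2-SVP in the gas phase. On the geometry's own level, going from electronic energy to electronic energy with zero-point energy at B3LYP-D3(BJ)/def2-SVP in the gas phase moves the barrier, counted from the complex of the two partners, by 0.4 kcal/mol, which counts as about the same.

The enthalpy of activation is the heat content of the saddle point minus that of the starting complex, with vibrational and thermal terms included. For this step the enthalpy picture is an 18.2 kcal/mol barrier in enthalpy above the complex of the two partners at ωB97M-V/def2-TZVP//B3LYP-D3(BJ)/def2-SVP in the gas phase. Going from electronic energy to enthalpy at B3LYP-D3(BJ)/def2-SVP in the gas phase lowers the barrier, counted from the complex of the two partners, by 1.1 kcal/mol.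

Free energy comes out as a 20.3 kcal/mol barrier in free energy (harmonic, 1 atm) above the complex of the two partners at ωB97M-V/def2-TZVP//B3LYP-D3(BJ)/def2-SVP in the gas phase. Going from electronic energy to free energy (harmonic, 1 atm) at B3LYP-D3(BJ)/def2-SVP in the gas phase moves the barrier, counted from the complex of the two partners, by 0.9 kcal/mol, which counts as about the same. Treating the low modes separately yields a 19.7 kcal/mol barrier in free energy (low modes after Grimme, 1 atm) above the complex of the two partners at ωB97M-V/def2-TZVP//B3LYP-D3(BJ)/def2-SVP in the gas phase. Going from electronic energy to free energy (low modes after Grimme, 1 atm) at B3LYP-D3(BJ)/def2-SVP in the gas phase moves the barrier, counted from the complex of the two partners, by 0.4 kcal/mol, which counts as about the same. The standard state comes next, with a 20.3 kcal/mol barrier in free energy (harmonic, 1 M) above the complex of the two partners at ωB97M-V/def2-TZVP//B3LYP-D3(BJ)/def2-SVP in the gas phase. Its low-mode partner is a 19.7 kcal/mol barrier in free energy (low modes after Grimme, 1 M) above the complex of the two partners at ωB97M-V/def2-TZVP//B3LYP-D3(BJ)/def2-SVP in the gas phase.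

Now the same structures, with the method swapped. The barrier in electronic energy above the complex of the two partners in the gas phase, always with the saddle point and the minima on both sides as optimised at B3LYP-D3(BJ)/def2-SVP, comes to 15.9 kcal/mol at B3LYP-D3(BJ)/def2-SVP, 19.1 kcal/mol at M06-2X/6-31G(d), 15.6 kcal/mol at PBE0-D3(BJ)/def2-TZVP, 19.6 kcal/mol at ωB97X-D/def2-SVP and 19.4 kcal/mol at ωB97M-V/def2-TZVP. Set against the geometry's own level, in electronic energy in the gas phase, the change from B3LYP-D3(BJ)/def2-SVP to M06-2X/6-31G(d)//B3LYP-D3(BJ)/def2-SVP raises the barrier, counted from the complex of the two partners, by 3.2 kcal/mol. For the second comparison, in electronic energy in the gas phase, the change from B3LYP-D3(BJ)/def2-SVP to PBE0-D3(BJ)/def2-TZVP//B3LYP-D3(BJ)/def2-SVP moves the barrier, counted from the complex of the two partners, by 0.3 kcal/mol, which counts as about the same. And for the third, in electronic energy in the gas phase, the change from B3LYP-D3(BJ)/def2-SVP to ωB97X-D/def2-SVP//B3LYP-D3(BJ)/def2-SVP raises the barrier, counted from the complex of the two partners, by 3.7 kcal/mol.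

Last, where the step leads. The step closes with a -70.8 kcal/mol reaction energy in electronic energy between the minima at the two ends of the path at B3LYP-D3(BJ)/def2-SVP in the gas phase. The calculation also has a -77.1 kcal/mol reaction energy in electronic energy between the minima at the two ends of the path at ωB97M-V/def2-TZVP//B3LYP-D3(BJ)/def2-SVP in the gas phase. The blind forecast of -66.0 kcal/mol for the reaction energy in electronic energy between the minima at the two ends of the path at ωB97M-V/def2-TZVP//B3LYP-D3(BJ)/def2-SVP in the gas phase lies 11.1 kcal/mol over the calculated value.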